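The step under discussion is drawn as `S/C(Nc1ncc(Br)cc1)=N\C/[CH:4]=[C:7](\c1c(F)cccc1F)[O:6][CH2:2][CH:1]=[CH2:8]>>c1([C:7]([C@H:4](C/N=C(\S)Nc2ccc(cn2)Br)[CH2:8][CH:1]=[CH2:2])=[O:6])c(F)cccc1F`. The forecaster thought first of a single cyclic transition state. As drawn, the step is a Claisen rearrangement of an allyl enol ether. Between the drawn structures C8-C4 forms and C2-O6 breaks, while C7-C4 turns into a single bond and O6-C7 becomes a double bond. C1-C2 becomes double and C8-C1 becomes single. In the reactant C7 bears O6 and the difluorophenyl ring, and O6 carries the allyl group through C2.

The forecaster reasoned from the unsubstituted parent ether and its electronic barrier. It reasoned that the two ortho fluorines would twist the ring at C7 out of the plane of the enol ether. A substituent at C7 should stabilise the developing oxygen-allyl polarisation and the incipient carbonyl, and this should lower the barrier modestly. The electron-poor ring should withdraw some of the donation that would otherwise help. The forecaster reasoned that the chain on C4 would add a slight cost at bond formation and would make the enol ether carbon a little more electron-rich. It reasoned that the long chain might fold in the reactant through contacts of its polar groups with the ring or the ether oxygen; it thought that such contacts could be partly lost at the saddle point and would offset part of the gain. The forecaster concluded that the barrier would come out a little below that of the parent. The forecaster pictured a somewhat dissociative transition state with bond breaking ahead of bond making. It reasoned that the substituent at C7 would favour oxygen departure and should stretch C2-O6 slightly beyond the parent. C8-C4 was thought to remain long.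

Behind both energies and geometries stands OrbMol v2 (a neural network potential). Gas-phase electronic energy is meant, counted from the minimum on the reactant side. The calculation places the step at a barrier of 30.6 kcal/mol, and the blind guess of 28.0 kcal/mol for the barrier turned out 2.6 kcal/mol too low. Next comes a reaction energy that comes to -17.8 kcal/mol from start to end of the path. The path began from one initial conformer.

The Wiberg bond orders were computed with GFN2-xTB. The two drawn changes appear as C2-O6 with a bond order of 0.46 in the transition state and C8-C4 with a bond order of 0.34. On the enol side stand C7-C4 with a bond order of 1.43 and O6-C7 with a bond order of 1.37. The allyl fragment shows C1-C2 with a bond order of 1.37 and C8-C1 with a bond order of 1.54.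

The breaking bond appears as C2-O6 at 1.43 Å at the reactant end. Beside that value stands C2-O6 at 1.87 Å at the transition state, and the guess of 2.00 Å for C2-O6 turned out 0.13 Å too long. The new bond measures C8-C4 at 1.54 Å at the product end of the path. The companion value is C8-C4 at 2.19 Å at the saddle point, and the guess of 2.35 Å for C8-C4 was 0.16 Å too long. The potential aims to copy ωB97M-V in def2-TZVPD. A shift fitted to DFT on steps of this kind lowered the energy of the saddle point by three tenths of a kcal/mol.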